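Take two molecules, `CC(=O)[C:8](C)=[N+:5]=[N-:1]` and `CC(=O)OC[C:4]#[C:6]C`, and ask how they can join. The starting structures stay the same on both paths; what differs is which end of one goes to which carbon of the other. The diazo molecule holds a chain of three atoms, C8, N5 and N1, with a methyl group and an acetyl group on C8. The alkyne holds a triple bond between C4 and C6, with a methyl group on C6 and a methylene arm carrying the acetate on C4. Which atoms can bond? The chain ends are C8 and N1, and the alkyne offers C4 and C6. Two bonds form, and the ring that closes in the product has five atoms: C8, N5, N1 and the two alkyne carbons.

You can pair these ends in two ways. Path 2 runs like this: `CC(=O)[C:8](C)=[N+:5]=[N-:1].CC(=O)OC[C:4]#[C:6]C>>CC(=O)OC[C:4]1=[C:6](C)[N:1]=[N:5][C@@:8]1(C)C(C)=O`. Here C8-C4 forms and N1-C6 forms. Path 1 runs like this: `CC(=O)[C:8](C)=[N+:5]=[N-:1].CC(=O)OC[C:4]#[C:6]C>>CC(=O)OC[C:4]1=[C:6](C)[C@:8](C)(C(C)=O)[N:5]=[N:1]1`. Here C8-C6 forms and N1-C4 forms. Now compare the two products. On path 2, C8 with its acetyl group is bonded to the carbon bearing the acetate arm; on path 1, it is bonded to the carbon bearing the methyl group. On both paths C8-N5 drops to a single bond and C4-C6 drops to a double bond.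

Three questions are open, then. How far have the new bonds come at each transition state? How high is each barrier? And where do the two transition states differ?

Start with the shape. On both paths the reacting atoms form a ring of five atoms at the transition state, and the non-reacting carbonyl group on C8 is s-trans. To talk about the progress of bonds, you need a measure: bond orders are Wiberg bond orders in the IAO basis and charges are IAO charges, at B3LYP-D3(BJ)/def2-SVP. Where on the path does the saddle point lie? The transition state is early in both paths. Which of the two new bonds has come further on path 2? At the transition state of path 2, C8-C4 and N1-C6 are about equally far along.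

How high are the two saddle points? You need a convention for that: energies are given in electronic energy at ωB97M-V/def2-TZVP//B3LYP-D3(BJ)/def2-SVP in the gas phase and a barrier is counted from the separated molecules, unless something else is named. Set side by side, the barrier in electronic energy above the separated molecules at ωB97M-V/def2-TZVP//B3LYP-D3(BJ)/def2-SVP in the gas phase on path 1, 15.8 kcal/mol, and that on path 2, 15.9 kcal/mol, are about the same. Put as a gap, the barrier in electronic energy above the separated molecules at ωB97M-V/def2-TZVP//B3LYP-D3(BJ)/def2-SVP in the gas phase of path 2 and that of path 1 lie 0.1 kcal/mol apart, which counts as about the same. So where does the fork stand? Path 1 and path 2 lie too close to name a winner.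

Where do the two transition states differ? Begin with what they share: the two paths are about the same in the mean share of their change in bond order that the two forming bonds have made, the charge on C8, the charge on N1 and the synchronicity, all at the transition state. Look next at the two alkyne carbons, where the pairing is swapped. Path 2 shows C4 with a charge of -0.11 e at the transition state of path 2 and C6 with a charge of -0.04 e. Path 1 shows C4 with a charge of -0.10 e at the transition state of path 1 and C6 with a charge of -0.05 e. Read C4 against C4 and C6 against C6.

And the two rings at the end of the paths? The reaction energy in electronic energy between the separate, relaxed molecules of the two sides at ωB97M-V/def2-TZVP//B3LYP-D3(BJ)/def2-SVP in the gas phase on path 1, -52.1 kcal/mol, and that on path 2, -52.9 kcal/mol, are about the same. One last look at the barriers: how far do they hang on the method? The barrier in electronic energy above the separated molecules at B3LYP-D3(BJ)/def2-SVP in the gas phase on path 1, 11.5 kcal/mol, and that on path 2, 11.3 kcal/mol, are about the same.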